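`CC[C:6]#[N+:1][O-:7].Fc1cc(F)cc([C:8]#[N:2])c1`

The single change between the two reactions sits on C8 of the nitrile: `N#Cc1cc(F)cc(F)c1` carries a 3,5-difluorophenyl group there, and `CCCC#N` carries a propyl group. Both nitriles meet the same partner, `CCC#[N+][O-]`. Drawn with labels, the two reactions are `CC[C:6]#[N+:1][O-:7].Fc1cc(F)cc([C:8]#[N:2])c1>>CC[c:6]1[n:1][o:7][c:8](-c2cc(F)cc(F)c2)[n:2]1` and `CC[C:6]#[N+:1][O-:7].CCC[C:8]#[N:2]>>CCC[c:8]1[o:7][n:1][c:6](CC)[n:2]1`. In each of them two bonds form, C6-N2 and O7-C8, and these close a ring of five atoms: C6, N1, O7, C8 and N2. The varied group therefore stands directly on a reacting atom, C8, which is also bonded to N2, the atom that forms the bond to C6. The ethyl group on C6 is common to both members.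

What does this exchange do to the barrier? What happens at O7-C8, the bond that forms on the carbon bearing the group, and what happens at C6-N2? Where does the step end in each member?

For the energies that come next, energies are given in electronic energy at ωB97M-V/def2-TZVP//B3LYP-D3(BJ)/def2-SVP in the gas phase and a barrier is counted from the separated molecules, unless something else is named. In the calculation, going from the 3,5-difluorophenyl member to the propyl member raises the barrier in electronic energy above the separated molecules at ωB97M-V/def2-TZVP//B3LYP-D3(BJ)/def2-SVP in the gas phase by 1.6 kcal/mol, from 11.5 kcal/mol to 13.1 kcal/mol.

The transition states come next. In each member the reacting atoms form a ring of five atoms. For the description of these structures, by bond order is meant the Wiberg bond order in the IAO basis, by charge the IAO charge, at B3LYP-D3(BJ)/def2-SVP. As for the position on the path, the transition state is early in both members. How far has O7-C8 come in each member, and what charges sit on O7 and C8? How do matters stand at C6-N2, with the charges on C6 and N2? How evenly do the two bonds change? Across these quantities, the two members are about the same in the mean share of their change in bond order that the two forming bonds have made, the charge on C6, the charge on O7, the charge on N2, the charge on C8 and the synchronicity, all at the transition state.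

The step ends at `CC[c:6]1[n:1][o:7][c:8](-c2cc(F)cc(F)c2)[n:2]1` in one member and at `CCC[c:8]1[n:2][c:6](CC)[n:1][o:7]1` in the other. Each product is a ring of five atoms holding one oxygen and two nitrogens, with the ethyl group on C6 and the varied group on C8. For these two products, the reaction energy in electronic energy between the separate, relaxed molecules of the two sides at ωB97M-V/def2-TZVP//B3LYP-D3(BJ)/def2-SVP in the gas phase for the propyl member, -59.0 kcal/mol, is higher than that for the 3,5-difluorophenyl member, -62.5 kcal/mol.

A final look goes to the barriers, now at the level of the geometries. The barrier in electronic energy above the separated molecules at B3LYP-D3(BJ)/def2-SVP in the gas phase for the 3,5-difluorophenyl member, 8.4 kcal/mol, is lower than that for the propyl member, 10.2 kcal/mol.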